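Which bonds change when this nitro compound loses carbon dioxide, and what sits at the reacting atoms?

Let us go through it patiently, with the drawing in front of us: `O=[N+]([O-])[C@H]1C[C@H:1]2[C:7](=O)[O:2][C@@H:8]1[CH:5]=[CH:3]2>>O=[C:7]=[O:2].O=[N+]([O-])[C@H]1C[CH:1]=[CH:3][CH:5]=[CH:8]1`.

As drawn, from left to right, this step is a retro-Diels-Alder loss of carbon dioxide from the bicyclic adduct of a 2-pyrone and an alkene.

Look at the groups around the reacting atoms in the reactant. C8 carries one hydrogen and O2, and its neighbour outside the bridge is the carbon that bears the nitro group. C1 carries one hydrogen and C7, and its neighbour outside the bridge is a methylene carbon, which links C1 to the nitro-bearing carbon. C7 is the carbonyl carbon of the ester bridge, bonded to C1 and O2. C3 and C5 share the carbon-carbon double bond of the reactant, with C3 bonded to C1 and C5 bonded to C8.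

Now the changes. Two bonds break: C1-C7 and C8-O2. O2-C7 rises to a double bond in carbon dioxide. In the six-membered carbon ring of the diene, C1-C3 rises to a double bond, C5-C8 rises to a double bond, and C3-C5 drops to a single bond.

The barriers told here are electronic energies, all at B3LYP-D3(BJ)/def2-SVP; the geometries are those optimised in the gas phase, and a solvent model enters by single-point energies on them; barriers are heights above the reactant at its lowest located minimum.

For this step a barrier of 30.1 kcal/mol in a conductor-like polarizable continuum model of acetonitrile stands beside one of 30.2 kcal/mol in the SMD (solvation model based on density) continuum model of acetonitrile: the change of model shifts the barrier by +0.1 kcal/mol.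

Looking at all 400 counted steps of this class, the same change of model shifts the barrier by +0.3 kcal/mol in the median, and by +0.1 kcal/mol to +0.4 kcal/mol in eight of ten; this step is one of the counted; it lies at the lower edge of that span.

If a further step of this class is in question, add 0.3 kcal/mol to the value in the conductor-like model of acetonitrile, and the result estimates that step's barrier in the SMD model of acetonitrile; the margin on that is 0.2 kcal/mol, the span's greatest distance from the median; the margin tells how well the one model's barrier can stand in for the other's, nothing on either model's accuracy; at 0.2 kcal/mol the margin is over half of the median's 0.3 kcal/mol: the rule says which way the barrier shifts rather than how far.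

For the step at hand, 30.1 kcal/mol plus 0.3 kcal/mol gives 30.4 kcal/mol; the barrier computed in the SMD model of acetonitrile is 30.2 kcal/mol; the gap, 0.2 kcal/mol, lies inside the margin; had nothing been added, only 0.1 kcal/mol would lie between the two: this step is served better without the rule. On the same geometries the more reliable ωB97M-V/def2-TZVP puts this step's gas-phase barrier 7.4 kcal/mol higher than B3LYP-D3(BJ)/def2-SVP does.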